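The question is what barrier each level of theory gives for the step `c1ccc([C:5]2=[N:4][C@@H:3](c3ccncc3)[CH2:7]2)cc1>>c1ccc([C:5](/[N:4]=[CH:3]/c2ccncc2)=[CH2:7])cc1`, and how far each barrier differs from the one at the level where the geometries were optimised.

The one bond that has to break is C7-C3, and the drawing shows no new link between atoms that were unconnected in the reactant. What has to be made are two double bonds on existing links: C7-C5 rises to a double bond and N4-C3 rises to a double bond, and in the same step C5-N4 drops to a single bond. The reactant holds a four-membered ring, and the product is an open chain. C5 carries the phenyl ring on both sides of the arrow. C3 carries the pyridine ring and one hydrogen on both sides as well. C7 is a ring methylene group on the left and a terminal methylene group on the right. As drawn, from left to right, this step is a four-electron ring opening of a 1-azetine.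

The saddle point and the minima on both sides were optimised at B3LYP-D3(BJ)/def2-SVP in the gas phase, and every other level is a single point on those geometries. Two questions are open. How high is the barrier at each level? How large is the shift from the level of the geometries to each of the others?

Unless something else is named, an energy here is an electronic energy at B3LYP-D3(BJ)/def2-SVP in the gas phase, and a barrier is counted from the reactant at its lowest located minimum. The calculation assigns this ring opening a barrier of 28.2 kcal/mol in electronic energy above the reactant at its lowest located minimum at B3LYP-D3(BJ)/def2-SVP in the gas phase. The first single point yields a barrier of 28.7 kcal/mol in electronic energy above the reactant at its lowest located minimum at B3LYP-D3(BJ)/6-31G(d)//B3LYP-D3(BJ)/def2-SVP in the gas phase. Turning to the other functional name among these levels, the smaller basis set name comes next, with a barrier of 32.9 kcal/mol in electronic energy above the reactant at its lowest located minimum at M06-2X/6-31G(d)//B3LYP-D3(BJ)/def2-SVP in the gas phase. The last single point yields a barrier of 31.8 kcal/mol in electronic energy above the reactant at its lowest located minimum at M06-2X/6-311+G(d,p)//B3LYP-D3(BJ)/def2-SVP in the gas phase.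

Now the reaction energies, taken in the same order of levels. The open chain and the ring stand at a -6.6 kcal/mol reaction energy in electronic energy between the separate, relaxed molecules of the two sides at B3LYP-D3(BJ)/def2-SVP in the gas phase. The next entry is a -5.3 kcal/mol reaction energy in electronic energy between the separate, relaxed molecules of the two sides at B3LYP-D3(BJ)/6-31G(d)//B3LYP-D3(BJ)/def2-SVP in the gas phase. Then comes a -1.8 kcal/mol reaction energy in electronic energy between the separate, relaxed molecules of the two sides at M06-2X/6-31G(d)//B3LYP-D3(BJ)/def2-SVP in the gas phase. The series closes with a -2.6 kcal/mol reaction energy in electronic energy between the separate, relaxed molecules of the two sides at M06-2X/6-311+G(d,p)//B3LYP-D3(BJ)/def2-SVP in the gas phase.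

What remains is the shift of each barrier against the level of the geometries, again in that order. Going from B3LYP-D3(BJ)/def2-SVP to B3LYP-D3(BJ)/6-31G(d)//B3LYP-D3(BJ)/def2-SVP, in electronic energy in the gas phase, moves the barrier, counted from the reactant at its lowest located minimum, by 0.5 kcal/mol, which counts as about the same. Going from B3LYP-D3(BJ)/def2-SVP to M06-2X/6-31G(d)//B3LYP-D3(BJ)/def2-SVP, in electronic energy in the gas phase, raises the barrier, counted from the reactant at its lowest located minimum, by 4.7 kcal/mol. Going from B3LYP-D3(BJ)/def2-SVP to M06-2X/6-311+G(d,p)//B3LYP-D3(BJ)/def2-SVP, in electronic energy in the gas phase, raises the barrier, counted from the reactant at its lowest located minimum, by 3.6 kcal/mol.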